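`C[C:9](C)=[N+:8]=[N-:7].C/[CH:4]=[N:2]/C`

Two methyl groups sit on C9, the carbon end of the diazo compound, and one methyl group sits on each end of the C4-N2 double bond of the imine: `C[C:9](C)=[N+:8]=[N-:7].C/[CH:4]=[N:2]/C>>C[C:9]1(C)[N:8]=[N:7][N:2](C)[C@@H:4]1C`. The step drawn here, read from left to right, is a 1,3-dipolar cycloaddition of a diazo compound to an imine.

What does the diazo compound bring to the reaction? Its chain of three atoms runs C9, N8, N7. C9 carries the two methyl groups and bears no hydrogen. It is double-bonded to N8, which has a formal positive charge. N8 is double-bonded in turn to the terminal N7, which has a formal negative charge and carries no substituent.

What does the imine bring? C4 carries one methyl group and one hydrogen. N2 carries one methyl group. These two methyl groups stand on opposite sides of the C4-N2 double bond as drawn, and the molecule has no formal charges.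

Which atoms are joined? The ends of the chain, C9 and N7, meet the two ends of the imine double bond, C4 and N2. Two bonds form. C9-C4 is the new carbon-carbon bond, and N7-N2 is the new nitrogen-nitrogen bond. In the same step, C9-N8 drops to a single bond and C4-N2 drops to a single bond.

What is new in the product? The two new bonds close a ring of five atoms, in which N8 and N7 are the double-bonded pair and neither carries a formal charge. C9 is a quaternary ring carbon with its two methyl groups, C4 is a stereocentre bearing its methyl group and hydrogen, and N2 is a ring nitrogen bearing its methyl group.

B3LYP-D3(BJ)/def2-SVP for energies, geometries and harmonic frequencies alike, ideal gases at 298.15 K and 1 atm each; in this class two molecules meet at the saddle point, and barriers count from the separated molecules. A Gibbs free energy of activation adds to the electronic barrier the changes in zero-point energy, thermal enthalpy and, times minus the temperature, entropy. In electronic energy 15.7 kcal/mol, in free energy 30.6 kcal/mol: this reaction's correction comes to +14.9 kcal/mol. By itself the entropy term is +14.2 kcal/mol: two molecules that moved freely are one unit at the saddle point, and that motion is now vibration. In the 54 reactions counted for this class the median correction is +14.7 kcal/mol, four in five from +13.8 kcal/mol to +15.8 kcal/mol; here it lies inside that range. What to try on a further reaction of the class: add 14.7 kcal/mol, allow a margin of 1.1 kcal/mol; at least four cases in five stayed inside that. For this reaction the sum is 30.4 kcal/mol, the computed barrier 30.6 kcal/mol: a gap of 0.2 kcal/mol, inside the margin.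

How often such an estimate holds was counted on some computed cases of the class; for further cases it may hold less often.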